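As drawn, the dipole `CC(=O)[C:5]#[N+:6][O-:4]` carries an acetyl group on C5, which is triply bonded to N6; N6 bears the formal positive charge and O4 the negative one. The alkene `C/[CH:3]=[CH:1]/C` has one methyl group on each of its two reacting carbons, C3 and C1, on opposite sides of the double bond. In the product `CC(=O)[C:5]1=[N:6][O:4][C@H:1](C)[C@H:3]1C` these five atoms make up a ring: C5-C3 forms and O4-C1 forms, C5-N6 drops to a double bond, and C3-C1 drops to a single bond. The acetyl group ends up next to the ring's carbon-nitrogen double bond, and the two methyl groups sit on neighbouring ring carbons.

From the structures alone, the forecaster reasoned that two new sigma bonds would replace two pi bonds and that the step should therefore release much energy. It thought that giving up the charge-separated dipole would add to this. The forecaster assumed that the acetyl group, conjugated with the new double bond, would stabilise the product slightly. For the barrier, the forecaster argued that the acetyl group should make the dipole a better electrophile toward the doubly methylated alkene, which would bring the barrier down. Against this, it reasoned that a methyl group at each forming bond would push the barrier up, and that the symmetric alkene could offer no relief through its orientation.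

A convention is needed at this point: barriers are counted from the separated molecules; unless something else is named they are given in electronic energy, in the gas phase, at ωB97M-V/def2-TZVP//B3LYP-D3(BJ)/def2-SVP. On that footing the calculation gives a barrier of 10.0 kcal/mol in electronic energy above the separated molecules at ωB97M-V/def2-TZVP//B3LYP-D3(BJ)/def2-SVP in the gas phase. As to the height of the saddle point, the blind forecast of 14.0 kcal/mol for the barrier in electronic energy above the separated molecules at ωB97M-V/def2-TZVP//B3LYP-D3(BJ)/def2-SVP in the gas phase lies 4.0 kcal/mol over the calculated value. The ring closure comes with a reaction energy in electronic energy between the separate, relaxed molecules of the two sides at ωB97M-V/def2-TZVP//B3LYP-D3(BJ)/def2-SVP in the gas phase that comes to -55.8 kcal/mol. The blind forecast of -52.0 kcal/mol for the reaction energy in electronic energy between the separate, relaxed molecules of the two sides at ωB97M-V/def2-TZVP//B3LYP-D3(BJ)/def2-SVP in the gas phase lies 3.8 kcal/mol over the calculated value.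

The same saddle point can be quoted in other kinds of energy. Zero-point energy is the vibrational energy that a molecule keeps even in its lowest vibrational state. With this term, going from electronic energy to electronic energy with zero-point energy at B3LYP-D3(BJ)/def2-SVP in the gas phase moves the barrier, counted from the separated molecules, by 0.7 kcal/mol, which counts as about the same. For the thermal correction, going from electronic energy to enthalpy at B3LYP-D3(BJ)/def2-SVP in the gas phase moves the barrier, counted from the separated molecules, by 0.3 kcal/mol, which counts as about the same. The free energy is another matter: going from electronic energy to free energy (harmonic, 1 atm) at B3LYP-D3(BJ)/def2-SVP in the gas phase raises the barrier, counted from the separated molecules, by 12.6 kcal/mol. Quoted in that kind, the step has a barrier of 22.6 kcal/mol in free energy (harmonic, 1 atm) above the separated molecules at ωB97M-V/def2-TZVP//B3LYP-D3(BJ)/def2-SVP in the gas phase. With the other treatment of the low modes the result is a barrier of 23.1 kcal/mol in free energy (low modes after Grimme, 1 atm) above the separated molecules at ωB97M-V/def2-TZVP//B3LYP-D3(BJ)/def2-SVP in the gas phase. Changing the standard state leaves a barrier of 20.7 kcal/mol in free energy (harmonic, 1 M) above the separated molecules at ωB97M-V/def2-TZVP//B3LYP-D3(BJ)/def2-SVP in the gas phase, and with both changes applied the calculation arrives at a barrier of 21.2 kcal/mol in free energy (low modes after Grimme, 1 M) above the separated molecules at ωB97M-V/def2-TZVP//B3LYP-D3(BJ)/def2-SVP in the gas phase.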